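`[H]/[C-:4]=[N+:9](\N)C(N)=O.[CH4:3]`

Student: What has to happen for methane to add across C4 here, and how high is the climb?

Begin with the drawing. For the names, partner A is `[H]/[C-:4]=[N+:9](\N)C(N)=O`, which bears C4 and N9, and partner B is `[CH4:3]`, which bears C3 and H3. C4 carries a formal negative charge, one hydrogen and a double bond to N9, which is drawn with a formal positive charge. N9 in turn holds an amino group and a carbonyl group that bears a further amino group. C3 has nothing on it but hydrogens. In the product `[CH3:3][CH2:4][N:9](N)C(N)=O` C4 is a saturated carbon. The bonds C4-H3 and C4-C3 form, C3-H3 breaks, and C4-N9 drops to a single bond. C4, C3 and H3 make up a three-membered ring at the transition state, with N9 outside it.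

What would one expect from these structures alone? The forecaster pictured C4 as a carbene carbon with a filled lone pair and an empty orbital fed by N9. It reasoned that the empty orbital would engage H3 first, so the carbon-carbon contact should still be long while the hydrogen is being handed over. The forecaster therefore expected C4-H3 to be further along than C4-C3. It also thought that donation from N9 would leave C4 a poor electrophile, and that methane would be a poor donor. Both points, the forecaster argued, should push the barrier up.

Now the geometry. The optimised saddle point has lengths of 1.21 Å for C4-H3 and 2.19 Å for C4-C3 and 1.40 Å for C3-H3 at the transition state. For the hydrogen contact, the forecast of 1.35 Å for C4-H3 is 0.14 Å longer than the calculated value and counts as a hit. The forecast of 2.30 Å for C4-C3 is 0.11 Å longer than the calculated value and counts as a hit.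

How far has each bond come? A word on the measure: the bond orders are of Wiberg's kind, in the IAO basis and the charges are IAO charges, at B3LYP-D3(BJ)/def2-SVP. By that measure C4-H3 stands at 65% of its change in bond order at the transition state, and C4-C3 stands at 55% of its change in bond order. For the breaking bond, C3-H3 stands at 67% of its change in bond order. On the question of which forming bond has come further, the blind forecast that C4-H3 would be further along than C4-C3 at the transition state has the numbers leaning in its favour: they put C4-H3 ahead, though not by enough on every measure for a firm call. Between reactants and product, the transition state is late, and along the path the bonds change in one stage.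

Which partner hands over electrons? In the calculation partner B has given up 0.15 e of charge at the transition state.

That leaves the height. As a convention, barriers are counted from the separated molecules; unless something else is named they are given in electronic energy, in the gas phase, at ωB97M-V/def2-TZVP//B3LYP-D3(BJ)/def2-SVP. The calculation gives a barrier in electronic energy above the separated molecules at ωB97M-V/def2-TZVP//B3LYP-D3(BJ)/def2-SVP in the gas phase that comes to 27.0 kcal/mol. Set against this, the blind forecast of 35.0 kcal/mol for the barrier in electronic energy above the separated molecules at ωB97M-V/def2-TZVP//B3LYP-D3(BJ)/def2-SVP in the gas phase lies 8.0 kcal/mol over the calculated value.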